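Look at the reactant, `C/[C:6](N)=[C:3](/O)[CH:9]=[O:4]`, and note what sits where before anything moves. C6 carries a methyl group and an amino group. It is joined by a double bond to C3, which carries a hydroxyl group. C3 is in turn bonded to the aldehyde carbon C9, and C9 holds the hydrogen H9 and the carbonyl oxygen O4. So the three carbons form a chain, with C3 in the middle.

Now look at the product, `C[C@H:6](N)[C:3](O)=[C:9]=[O:4]`. What has happened to H9? It has left the aldehyde carbon and arrived at the other end of the chain. The bond C9-H9 breaks, and the bond C6-H9 forms. The carbons adjust in the same step. C3-C6 drops to a single bond, and C3-C9 rises to a double bond. C9 then stands between two double bonds, one to C3 and one to O4, and C6 has become a carbon with four different neighbours.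

How does the hydrogen get across? It has to pass over C3, and at the saddle point the reacting atoms H9, C9, C3 and C6 form a ring of four atoms.

Here is the question for today. A barrier always belongs to some level, so how high is this one, and how does the number move when you keep the structures and change the level? You need the convention before any energy: the level is B3LYP-D3(BJ)/def2-SVP in the gas phase and the energies are given in electronic energy, unless something else is named; a barrier is counted from the minimum at the reactant end of the path.

With that settled, walk through the levels in turn: the barrier in electronic energy above the minimum at the reactant end of the path in the gas phase, always with the saddle point and the minima on both sides as optimised at B3LYP-D3(BJ)/def2-SVP, comes to 67.7 kcal/mol at B3LYP-D3(BJ)/def2-SVP, 67.8 kcal/mol at B3LYP/def2-SVP, 71.4 kcal/mol at M06-2X/def2-TZVP and 69.6 kcal/mol at ωB97M-V/def2-TZVP.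

What does the product end cost? At the geometry's own level the calculation gives a reaction energy in electronic energy between the minima at the two ends of the path at B3LYP-D3(BJ)/def2-SVP in the gas phase that comes to 28.6 kcal/mol. The calculation with the dispersion term left out gives a reaction energy in electronic energy between the minima at the two ends of the path at B3LYP/def2-SVP//B3LYP-D3(BJ)/def2-SVP in the gas phase that comes to 28.7 kcal/mol. Next you get a reaction energy in electronic energy between the minima at the two ends of the path at M06-2X/def2-TZVP//B3LYP-D3(BJ)/def2-SVP in the gas phase that comes to 26.1 kcal/mol. The remaining level gives a reaction energy in electronic energy between the minima at the two ends of the path at ωB97M-V/def2-TZVP//B3LYP-D3(BJ)/def2-SVP in the gas phase that comes to 25.3 kcal/mol.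

Now the shifts of the barrier, in the same order. What does the dispersion term do? The calculation says that at B3LYP-D3(BJ)/def2-SVP, in electronic energy, the D3(BJ) dispersion term moves the barrier, counted from the minimum at the reactant end of the path, by 0.1 kcal/mol, which counts as about the same. And the next level? The calculation finds that going from B3LYP-D3(BJ)/def2-SVP to M06-2X/def2-TZVP//B3LYP-D3(BJ)/def2-SVP, in electronic energy in the gas phase, raises the barrier, counted from the minimum at the reactant end of the path, by 3.7 kcal/mol. For the remaining level the calculation finds that going from B3LYP-D3(BJ)/def2-SVP to ωB97M-V/def2-TZVP//B3LYP-D3(BJ)/def2-SVP, in electronic energy in the gas phase, raises the barrier, counted from the minimum at the reactant end of the path, by 1.9 kcal/mol.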